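The question is how high the barrier of the step `C[Si](C)(C)O[CH2:6][C:4][Cl:8]>>C[Si](C)(C)O/[CH:6]=[CH:4]\[Cl:8]` lies, and what "the barrier" means when one saddle point can be quoted as several numbers.

C6 carries the trimethylsilyloxy group through its oxygen, one unnamed hydrogen and H6, and it is joined to C4. C4 has two bonds as drawn, one to C6 and one to Cl8, and it holds no hydrogen on the left side. On the right side each of the two carbons holds one hydrogen: C6 keeps the oxygen group and C4 keeps the chlorine. H6 therefore moves to the neighbouring carbon: the H6-C4 bond forms, the H6-C6 bond breaks, and C6-C4 rises to a double bond.

As drawn, from left to right, this step is a 1,2-shift of hydrogen in a singlet carbene.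

Two questions stand open. How high is the saddle point between the two ends? And how far does that height move when the kind of energy changes?

What follows is electronic energy at ωB97M-V/def2-TZVP on geometries from B3LYP-D3(BJ)/def2-SVP in the gas phase wherever nothing else is named, with each barrier counted from the reactant at its lowest located minimum. For the passage of H6 from C6 to C4 the calculation finds a barrier of 4.9 kcal/mol in electronic energy above the reactant at its lowest located minimum at ωB97M-V/def2-TZVP//B3LYP-D3(BJ)/def2-SVP in the gas phase.

With the zero-point energy of reactant and saddle point brought in, the step has a barrier of 3.4 kcal/mol in electronic energy with zero-point energy above the reactant at its lowest located minimum at ωB97M-V/def2-TZVP//B3LYP-D3(BJ)/def2-SVP in the gas phase.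

The enthalpy of activation is the difference in enthalpy between the saddle point and the reactant, each taken as its electronic energy with its zero-point energy and its thermal terms. Here the step comes with a barrier of 3.1 kcal/mol in enthalpy above the reactant at its lowest located minimum at ωB97M-V/def2-TZVP//B3LYP-D3(BJ)/def2-SVP in the gas phase. Going from electronic energy to enthalpy at B3LYP-D3(BJ)/def2-SVP in the gas phase lowers the barrier, counted from the reactant at its lowest located minimum, by 1.8 kcal/mol.

With every mode treated as harmonic, the saddle point stands at a barrier of 3.9 kcal/mol in free energy (harmonic, 1 atm) above the reactant at its lowest located minimum at ωB97M-V/def2-TZVP//B3LYP-D3(BJ)/def2-SVP in the gas phase. Going from electronic energy to free energy (harmonic, 1 atm) at B3LYP-D3(BJ)/def2-SVP in the gas phase moves the barrier, counted from the reactant at its lowest located minimum, by 1.0 kcal/mol, which counts as about the same.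

The low modes admit a second treatment. With it the step has a barrier of 3.7 kcal/mol in free energy (low modes after Grimme, 1 atm) above the reactant at its lowest located minimum at ωB97M-V/def2-TZVP//B3LYP-D3(BJ)/def2-SVP in the gas phase.

The remaining choice is the standard state. For the harmonic modes the step has a barrier of 3.9 kcal/mol in free energy (harmonic, 1 M) above the reactant at its lowest located minimum at ωB97M-V/def2-TZVP//B3LYP-D3(BJ)/def2-SVP in the gas phase. For the treatment after Grimme it has a barrier of 3.7 kcal/mol in free energy (low modes after Grimme, 1 M) above the reactant at its lowest located minimum at ωB97M-V/def2-TZVP//B3LYP-D3(BJ)/def2-SVP in the gas phase.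

Where does the step lead? The step has a reaction energy in electronic energy between the minima at the two ends of the path at ωB97M-V/def2-TZVP//B3LYP-D3(BJ)/def2-SVP in the gas phase that comes to -59.1 kcal/mol. The path shows a reaction energy in electronic energy between the minima at the two ends of the path at B3LYP-D3(BJ)/def2-SVP in the gas phase that comes to -63.9 kcal/mol.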